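`C[C:2](=[O:10])[C:1](c1ccncc1)=[C:7]=[O:3].FC(F)(F)[CH:9]=[O:4]>>C[C:2]1=[C:1](c2ccncc2)[C:7](=[O:3])[O:4][C@H:9](C(F)(F)F)[O:10]1`

`C[C:2](=[O:10])[C:1](c1ccncc1)=[C:7]=[O:3].[CH2:9]=[O:4]>>C[C:2]1=[C:1](c2ccncc2)[C:7](=[O:3])[O:4][CH2:9][O:10]1`

The two reactions shown share their class: either one, taken from left to right as drawn, is a [4+2] cycloaddition of an alpha-oxoketene with a carbonyl compound to a 1,3-dioxin-4-one.

The trifluoromethyl member and the hydrogen member start from one and the same alpha-oxoketene. Its chain runs from a methyl group to the ketone carbon C2, double-bonded to O10, then to C1, which bears a pyridine ring, and on to C7, double-bonded to both C1 and O3. Each left-hand side also has an aldehyde, with C9 as its carbonyl carbon and O4 as its oxygen. Each right-hand side is one molecule with a ring of six atoms. Going round that ring, one meets C2, C1, C7, O4, C9 and O10, and O10 closes back onto C2.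

Two bonds form in each reaction: O10-C9 and C7-O4. No pair of bonded atoms on the left comes apart. O10-C2 drops to a single bond, C1-C7 drops to a single bond and C9-O4 drops to a single bond, while C2-C1 rises to a double bond.

The members differ at C9 alone. In the trifluoromethyl member, C9 bears a trifluoromethyl group and a hydrogen on both sides of the reaction. In the hydrogen member, a second hydrogen stands in place of that trifluoromethyl group. This varied group sits directly on an atom whose bonds change: on the left on the carbonyl carbon, on the right on the ring carbon between O4 and O10.

The four numbers rest on the structures optimised in the gas phase; a difference of 1.0 kcal/mol or less is too close to call; above that, the lower reaction energy is the more negative or less positive one; one definition serves both members: right-hand side less left-hand side, taken between the separate, relaxed molecules of the two sides; what is compared throughout is the electronic reaction energy at B3LYP-D3(BJ)/def2-SVP.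

In the gas phase the trifluoromethyl member shows a reaction energy of -36.7 kcal/mol, the hydrogen member one of -37.8 kcal/mol, so that the hydrogen member lies 1.1 kcal/mol lower.

Taken in a conductor-like polarizable continuum model of acetonitrile, the reaction energy is -35.6 kcal/mol in the trifluoromethyl member's case and -37.0 kcal/mol in the hydrogen member's, so that the hydrogen member lies 1.4 kcal/mol lower.

Subtracting the trifluoromethyl member's reaction energy from the hydrogen member's gives the energy of a formal exchange: the hydrogen member's reaction forwards, the trifluoromethyl member's backwards.

The shifts from the gas phase to the conductor-like model of acetonitrile are +1.1 kcal/mol (the trifluoromethyl member) and +0.8 kcal/mol (the hydrogen member); with its sign, the difference is -1.1 kcal/mol before and -1.4 kcal/mol after the change, 0.3 kcal/mol apart.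

The count for this class covers 824 pairs built from 468 reactions: the median shift of a reaction energy is 1.7 kcal/mol in size, the median change of a difference 0.5 kcal/mol; eight in ten differences change by 1.1 kcal/mol or less; a lower member can be named in the gas phase in 551 pairs: in the conductor-like model of acetonitrile the same member is lower in 502, the other in 1, and the call is too close in 48; this pair was itself counted.

Given a further pair from this class, estimate the difference in the conductor-like model of acetonitrile by the one in the gas phase; eight times out of ten the two lie within 1.1 kcal/mol; the ranking is kept in 502 of 551 ranked pairs; one reaction energy alone shifts by 1.7 kcal/mol in the median, at least double the 0.5 kcal/mol of a difference; whether the continuum model is right in itself, these counts do not say.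

The rule, applied to this pair, misses by 0.3 kcal/mol, within the 1.1 kcal/mol allowed; the ranking is the same both times: the hydrogen member lies lower in the gas phase and in the conductor-like model of acetonitrile.

How often such an estimate holds was counted on some computed cases of the class; for further cases it may hold less often.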